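`[N-:4]=[N+:9]=[O:5].C/[CH:2]=[CH:3]\C=O>>C[C@H:2]1[N:4]=[N:9][O:5][C@H:3]1C=O`

`[N-:4]=[N+:9]=[O:5].C/[CH:2]=[CH:3]\CC#N>>C[C@@H:2]1[N:4]=[N:9][O:5][C@@H:3]1CC#N`

Each of the two reactions drawn here, read from left to right, is a 1,3-dipolar cycloaddition of nitrous oxide to an alkene.

Both reactions start from the same dipole, nitrous oxide, a chain of three atoms drawn with a negative charge on N4, a positive charge on the central N9, and O5 at the far end. Both alkenes carry a methyl group on C2. In both reactions, O5-C3 forms and N4-C2 forms, C3-C2 drops to a single bond, O5-N9 drops to a single bond, and no bond is drawn as breaking. The one change is the group on C3. The formyl member has a formyl group there, its carbonyl carbon bonded directly to C3; the cyanomethyl member has a cyanomethyl group, a methylene carbon bearing the cyano group. In each member this group sits on an atom that gains a bond, the new one to O5. Each product is a ring of five atoms, C2, N4, N9, O5 and C3, with a nitrogen-nitrogen double bond, the methyl group on C2 and the varied group on C3.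

A barrier means, for both members, the height above the separated molecules; one set of geometries, from B3LYP-D3(BJ)/def2-SVP, serves both levels; the kind of energy and the medium stay the same throughout: electronic energy, in the gas phase; two barriers that lie 1.0 kcal/mol or less apart count as too close to call. At B3LYP-D3(BJ)/def2-SVP, the formyl member has a barrier of 25.6 kcal/mol and the cyanomethyl member one of 23.3 kcal/mol: the cyanomethyl member has the lower barrier, by 2.3 kcal/mol. At ωB97M-V/def2-TZVP one finds a barrier of 30.4 kcal/mol for the formyl member and of 28.6 kcal/mol for the cyanomethyl member; the cyanomethyl member's is the lower by 1.8 kcal/mol. Between B3LYP-D3(BJ)/def2-SVP and ωB97M-V/def2-TZVP the two barriers move by +4.8 kcal/mol (the formyl member) and +5.3 kcal/mol (the cyanomethyl member); with its sign, as the cyanomethyl member's barrier less the formyl member's, the gap reads -2.3 kcal/mol and then -1.8 kcal/mol: a move of 0.5 kcal/mol. With 214 pairs of 201 reactions of this class counted, the same change of level moves a barrier by 5.4 kcal/mol in the median and a pair's gap by 0.4 kcal/mol, sizes without sign; eight of ten gaps move by 0.9 kcal/mol or less; among the 120 pairs with a called gap at B3LYP-D3(BJ)/def2-SVP the order is the same at ωB97M-V/def2-TZVP for 100, the other way round for none and too close to call for 20; this pair is among those counted. Should a further pair of this class come up, the gap at B3LYP-D3(BJ)/def2-SVP carries over to ωB97M-V/def2-TZVP as it is, within 0.9 kcal/mol in eight cases of ten; the barriers themselves move at least twice as far: 5.4 kcal/mol in the median against 0.4 kcal/mol; how true either level is lies outside these numbers. With 0.5 kcal/mol, the move of this pair's gap lies within the allowance of 0.9 kcal/mol; and the order stands: the lower barrier is the cyanomethyl member's at B3LYP-D3(BJ)/def2-SVP and at ωB97M-V/def2-TZVP.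

How often such an estimate holds was counted on some computed cases of the class; for further cases it may hold less often.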